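`CC[S@@:3](=O)c1ccoc1.C[C:2](=[O:5])[O:1][OH:6]`

Which bonds have to be made and broken among S3, O6, O1, O5 and H6 in `CC[S@@:3](=O)c1ccoc1.C[C:2](=[O:5])[O:1][OH:6]>>CC[S@@:3](=O)(c1ccoc1)=[O:6].C[C:2]([OH:5])=[O:1]`? As drawn, from left to right, this step is an oxidation of a sulfoxide to a sulfone by a peracid. The barrier is computed for the neutral sulfoxide and the neutral peracid in the gas phase, so it gives no rate, and this step alone does not show how a sulfoxide compares with its sulfide.

What stands at the reacting atoms in the two molecules? In the sulfoxide `CC[S@@:3](=O)c1ccoc1`, sulfur S3 bears an ethyl group, one oxygen and a furan ring, joined through a ring carbon that is not adjacent to the ring oxygen. The peracid `C[C:2](=[O:5])[O:1][OH:6]` carries a methyl group on C2. Its C2 has a double bond to O5 and a single bond to O1, O1 is bonded to O6, and O6 is bonded to H6.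

Which bonds change at these atoms? S3-O6 forms, between the sulfur and the outer oxygen of the peroxide link. O6-O1 breaks, and O6-H6 breaks in the same step. H6-O5 forms on the carbonyl oxygen of the peracid. C2-O5 drops to a single bond, and O1-C2 rises to a double bond.

What do the products hold that is new? The sulfone `CC[S:3](=O)(=[O:6])c1ccoc1` has S3 bearing two oxygens beside its ethyl group and its ring, and the other product is the carboxylic acid `CC(=O)O`.

B3LYP-D3(BJ)/def2-SVP for energies, geometries and harmonic frequencies alike, ideal gases at 298.15 K and 1 atm each; in this class two molecules meet at the saddle point, and barriers count from the separated molecules. From electronic to Gibbs free energy a barrier adds three changes: zero-point energy, thermal enthalpy, and entropy times minus the temperature. For this step the calculation gives 5.7 kcal/mol in electronic energy and 16.9 kcal/mol in free energy: its correction is +11.2 kcal/mol. At the saddle point the two partners travel and tumble as one body; the free motion that is lost shows in the entropy term, +11.2 kcal/mol by itself.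

Over 53 counted steps of the class: a median correction of +11.0 kcal/mol, +10.4 kcal/mol to +11.7 kcal/mol for four in five; this step's correction lies inside that range. On a further step of the class add 11.0 kcal/mol to the electronic barrier and keep a margin of 0.7 kcal/mol: that held in at least four of five counted steps. Tried on this step: 5.7 kcal/mol and 11.0 kcal/mol add up to 16.7 kcal/mol; the calculation gives 16.9 kcal/mol: 0.2 kcal/mol off, inside the margin.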